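`COC(=O)[N-:6]/[N+:5](C)=[N:3]/C.COC[C:7]#[CH:1]`

The ring to keep in view is the one the reacting atoms make at the saddle point: five atoms, N3, N5 and N6 in a chain of three nitrogens, closed by the two alkyne carbons C7 and C1. The whole reaction as drawn: `COC(=O)[N-:6]/[N+:5](C)=[N:3]/C.COC[C:7]#[CH:1]>>COC[C:7]1=[CH:1][N:6](C(=O)OC)[N:5](C)[N:3]1C`. As drawn, from left to right, this step is a 1,3-dipolar cycloaddition of an azimine to an alkyne.

Take the partners one at a time. The azimine, `C/[N:3]=[N+:5](\C)[N-:6]C(=O)OC`, is an open chain of three nitrogens. N3 stands at one end; it carries a methyl group and is drawn with a double bond to N5. N5, the middle nitrogen, also carries a methyl group and bears the formal plus charge. N6, at the other end, bears the formal minus charge and carries a methoxycarbonyl group, with the carbonyl carbon bonded directly to N6. So the two ends of the chain differ: a methyl group on N3, a carbonyl group on N6.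

The alkyne, `[CH:1]#[C:7]COC`, has its triple bond between C7 and C1. C1 is the terminal carbon and carries one hydrogen. C7 is the inner carbon and carries a methoxymethyl group: a methylene next to C7, then an ether oxygen, then a methyl group. So the two alkyne ends differ as well.

Now the pairing in the drawn product, `COC[C:7]1=[CH:1][N:6](C(=O)OC)[N:5](C)[N:3]1C`. N3 ends up on C7 and N6 on C1: the methyl-bearing end of the chain meets the alkyne carbon with the methoxymethyl group, and the end with the carbonyl group meets the carbon with the hydrogen. Two new bonds form, N3-C7 and N6-C1, and these close the ring. No bond breaks as drawn. N3-N5 drops to a single bond. C7-C1 goes from a triple bond to a double bond, the one double bond in the ring. N5-N6 is drawn single on both sides. The formal charges are gone in the product, which is neutral as drawn.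

What each ring atom carries in the product: C7 the methoxymethyl group, C1 its hydrogen, N6 the methoxycarbonyl group, N5 and N3 a methyl group each. Every substituent stays on the atom that carried it in the partners, and the bonds that change all lie among the five reacting atoms.

Counted from the complex of the two partners, the energies are electronic, at B3LYP-D3(BJ)/def2-SVP in the gas phase; how far a bond has come is measured by the share made of its change in Wiberg bond order from end to end of the path. The step has a barrier of 19.3 kcal/mol and a reaction energy of -44.7 kcal/mol. The saddle point has N3-C7 at 2.21 Å (bond order 0.31) and N6-C1 at 2.13 Å (bond order 0.32). 30%: so far, on the mean, the two forming bonds have come at the saddle point; over 158 steps of the class, computed alike, the median is 30%, and the middle eight tenths run from 28% to 32%: this step lies inside that span. These steps split at their median reaction energy, -51.5 kcal/mol: the more downhill half has its saddle points at a median of 29%, the other half at 30%: within a point of each other: in this class the two halves do not part; this step is of the less downhill half. Beside two other classes computed alike, from the most downhill on, each with its median reaction energy and the median of how far the bonds have come at its saddle points: this step's own class, 158 steps: -51.5 kcal/mol, 30%; 434 steps of the kind a 1,3-dipolar cycloaddition of an azide to an alkene: -21.0 kcal/mol, 35%; 408 steps of the kind a cheletropic loss of sulfur dioxide from a 3-sulfolene to a diene: +1.1 kcal/mol, 54%. A next step of this step's class has 2 points to allow for around the class's median: eight of ten or more of its steps keep within that. At the more reliable ωB97M-V/def2-TZVP the median reaction energy for the cheletropic loss of sulfur dioxide from a 3-sulfolene to a diene would be about +14 kcal/mol in place of +1.1 kcal/mol.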